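One change separates the two reactions: the group at the end of the two-carbon chain on sulfur, cyanomethyl in `N#CCCCS` and pentafluorophenyl in `Fc1c(F)c(F)c(CCS)c(F)c1F`. Both thiols meet the same carbonyl oxide, `CC(C)=[O+][O-]`. For the cyanomethyl member the step is drawn as `C[C:6](C)=[O+:7][O-:9].N#CCCC[SH:8]>>C[C:6](C)([O:7][OH:9])[S:8]CCCC#N`. The pentafluorophenyl member carries the same labels on the same atoms and ends in `CC(C)(OO)SCCc1c(F)c(F)c(F)c(F)c1F`.

Reading the drawing: three bonds change as drawn, two forming and one breaking. C6-S8 forms, O9-H8 forms, and S8-H8 breaks. C6-O7 drops to a single bond. The formal charges on O7 and O9 are gone in the product, and the oxygen-oxygen link stays, now capped by H8. The varied group stands on no reacting atom and on no neighbour of one: two methylene carbons lie between it and S8.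

Open questions for later me. Does a swap this distant from the reacting atoms reach the barrier at all? Does the balance among the bonds at the transition state shift? Where does each step end?

Barriers next. What follows is electronic energy at ωB97M-V/def2-TZVP on geometries from B3LYP-D3(BJ)/def2-SVP in the gas phase, with each barrier counted from the separated molecules, wherever nothing else is named. In the calculation, from the cyanomethyl member to the pentafluorophenyl member the barrier in electronic energy above the separated molecules at ωB97M-V/def2-TZVP//B3LYP-D3(BJ)/def2-SVP in the gas phase goes down by 1.4 kcal/mol, from -3.9 kcal/mol to -5.3 kcal/mol.

Now the transition states, one member beside the other. By bond order is meant the Wiberg bond order in the IAO basis, at B3LYP-D3(BJ)/def2-SVP. The chain ends at S8, and the next bond to ask about is S8-H8, the one that breaks. Its partner in the hydrogen transfer is O9-H8. How do those two stand against each other in each member? At the transition state of the cyanomethyl member, O9-H8 and S8-H8 are about equally far along. For the other thiol, O9-H8 and S8-H8 are about equally far along at the transition state of the pentafluorophenyl member.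

Then C6-S8, the new bond to sulfur, and the overall balance: how do the two members compare bond by bond? The two members are about the same in the mean share of their change in bond order that the three forming and breaking bonds have made, the share of its change in bond order that C6-S8 has made, the share of its change in bond order that O9-H8 has made, the share of its change in bond order that S8-H8 has made and the synchronicity, all at the transition state.

Where does the saddle point lie between the two ends of the path? The transition state is early in both members.

On to where the step ends, with the products `CC(C)(OO)SCCCC#N` and `CC(C)(OO)SCCc1c(F)c(F)c(F)c(F)c1F` set side by side. As computed, the reaction energy in electronic energy between the separate, relaxed molecules of the two sides at ωB97M-V/def2-TZVP//B3LYP-D3(BJ)/def2-SVP in the gas phase for the cyanomethyl member, -41.8 kcal/mol, is higher than that for the pentafluorophenyl member, -43.7 kcal/mol.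

Back to the barriers for a last look: in the calculation, the barrier in electronic energy above the separated molecules at B3LYP-D3(BJ)/def2-SVP in the gas phase for the cyanomethyl member, -9.6 kcal/mol, is higher than that for the pentafluorophenyl member, -11.5 kcal/mol.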